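`[N-:6]=[N+:9]=[O:3].c1cc(C[C:7]#[CH:8])co1`

Notes to self, one saddle point. The ring to keep in view has five atoms: O3, N9 and N6 from nitrous oxide, C7 and C8 from the alkyne. The step as drawn: `[N-:6]=[N+:9]=[O:3].c1cc(C[C:7]#[CH:8])co1>>c1cc(C[c:7]2[o:3][n:9][n:6][cH:8]2)co1`. The step drawn here, read from left to right, is a 1,3-dipolar cycloaddition of nitrous oxide to an alkyne. Two bonds form: O3-C7 and N6-C8. C7 carries the methylene link to the furan ring, and C8 carries a hydrogen. Nitrous oxide is drawn with formal charges on N6 and N9, and the product carries none. On the right the ring is closed: O3 is bonded to N9 and C7, N6 to N9 and C8, and C7 to C8. The furan ring is drawn alike on both sides.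

So what is open? How high is the saddle point above the two separated molecules? How far does that number move as zero-point energy, enthalpy, free energy, low modes and the standard state come in? How far does it move with the level on the same geometries? And where does the step end?

Starting point: what follows is electronic energy at ωB97M-V/def2-TZVP on geometries from B3LYP-D3(BJ)/def2-SVP in the gas phase, with each barrier counted from the separated molecules, wherever nothing else is named. The saddle point stands at a 27.7 kcal/mol barrier at ωB97M-V/def2-TZVP//B3LYP-D3(BJ)/def2-SVP in the gas phase, in electronic energy, above the separated molecules.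

Now the kinds of energy, one at a time. Zero-point energy comes in here, and the calculation has a 28.3 kcal/mol barrier at ωB97M-V/def2-TZVP//B3LYP-D3(BJ)/def2-SVP in the gas phase, in electronic energy with zero-point energy, above the separated molecules. Then comes a 27.7 kcal/mol barrier at ωB97M-V/def2-TZVP//B3LYP-D3(BJ)/def2-SVP in the gas phase, in enthalpy, above the separated molecules. Next stands a 38.7 kcal/mol barrier at ωB97M-V/def2-TZVP//B3LYP-D3(BJ)/def2-SVP in the gas phase, in free energy (harmonic, 1 atm), above the separated molecules. The treatment of low modes after Grimme gives each vibration an entropy between that of a harmonic oscillator and that of a free rotor, closer to the rotor the softer the vibration, while zero-point energy and enthalpy stay harmonic. That treatment brings a 39.2 kcal/mol barrier at ωB97M-V/def2-TZVP//B3LYP-D3(BJ)/def2-SVP in the gas phase, in free energy (low modes after Grimme, 1 atm), above the separated molecules. The final switch is the standard state. For the harmonic treatment this is a 36.8 kcal/mol barrier at ωB97M-V/def2-TZVP//B3LYP-D3(BJ)/def2-SVP in the gas phase, in free energy (harmonic, 1 M), above the separated molecules. For the low-mode treatment it is a 37.3 kcal/mol barrier at ωB97M-V/def2-TZVP//B3LYP-D3(BJ)/def2-SVP in the gas phase, in free energy (low modes after Grimme, 1 M), above the separated molecules.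

Now back to bare electronic energy, with the structures held fixed and the level changed. On the geometries optimised at B3LYP-D3(BJ)/def2-SVP, the saddle point's and those of the minima on both sides, the barrier in electronic energy above the separated molecules in the gas phase comes to 22.1 kcal/mol at B3LYP-D3(BJ)/def2-SVP, 19.8 kcal/mol at B3LYP-D3(BJ)/6-31G(d), 30.2 kcal/mol at ωB97X-D/def2-TZVP and 27.7 kcal/mol at ωB97M-V/def2-TZVP. Keeping the functional and changing the basis, set against B3LYP-D3(BJ)/def2-SVP, B3LYP-D3(BJ)/6-31G(d)//B3LYP-D3(BJ)/def2-SVP lowers the barrier, counted from the separated molecules, by 2.3 kcal/mol; both barriers are in electronic energy in the gas phase. Changing both functional and basis, set against B3LYP-D3(BJ)/def2-SVP, ωB97X-D/def2-TZVP//B3LYP-D3(BJ)/def2-SVP raises the barrier, counted from the separated molecules, by 8.1 kcal/mol; both barriers are in electronic energy in the gas phase.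

Where does the step lead, once the ring has closed? The path ends with a reaction energy of -43.4 kcal/mol at B3LYP-D3(BJ)/def2-SVP in the gas phase, in electronic energy, between the minima at the two ends of the path. The step has a reaction energy of -45.0 kcal/mol at ωB97M-V/def2-TZVP//B3LYP-D3(BJ)/def2-SVP in the gas phase, in electronic energy, between the minima at the two ends of the path.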